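Look at the board, everyone: `C/[C:9](=[CH:1]/[CH-:6][N+:7](c1cccnc1)=[CH2:3])[CH3:2]>>C[C:9](/[CH:1]=[CH:6]\[N:7](c1cccnc1)[CH3:3])=[CH2:2]`. Start with what sits around the reacting atoms. On the left, C9 carries two methyl groups and is double-bonded to C1. One of those methyl groups is C2, and it holds H2. C1 is bonded to C6, the carbon with the formal negative charge, and C6 is joined to N7, which has the formal positive charge. N7 also carries a pyridine ring and is double-bonded to C3, the methylene end.

What has to change? H2-C2 breaks and H2-C3 forms. On the right, C2-C9 and C1-C6 have each risen to a double bond, C9-C1 and N7-C3 have each dropped to a single bond, and the two formal charges are gone. The step drawn here, read from left to right, is a [1,6] shift of hydrogen from a methyl group, cis to the dipole on the far carbon of the vinyl group, to the methylene end of a vinyl azomethine ylide, giving an N-methyl-1-aminodiene.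

So what do you want to know about this step? How high is its barrier? From which starting point is that barrier counted? What happens to the number when you keep the structures and change the method? And what happens when a continuum surrounds the molecule? One saddle point can carry several numbers, all of them correct.

You need a convention for the count: here the level is ωB97M-V/def2-TZVP//B3LYP-D3(BJ)/def2-SVP in the gas phase, energies are told in electronic energy and a barrier is measured from the reactant at its lowest located minimum, save where something else is named. How high is the climb? The calculation finds a 5.9 kcal/mol barrier in electronic energy above the reactant at its lowest located minimum at ωB97M-V/def2-TZVP//B3LYP-D3(BJ)/def2-SVP in the gas phase. Does the count have a second starting point? It does, and it carries a 5.7 kcal/mol barrier in electronic energy above the minimum at the reactant end of the path at ωB97M-V/def2-TZVP//B3LYP-D3(BJ)/def2-SVP in the gas phase.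

Now turn to the method. Keeping the structures of the saddle point and of the minima on both sides as B3LYP-D3(BJ)/def2-SVP gave them, the barrier in electronic energy above the reactant at its lowest located minimum in the gas phase is 4.1 kcal/mol at B3LYP-D3(BJ)/def2-SVP, 5.5 kcal/mol at B3LYP/6-31G(d), 6.5 kcal/mol at B3LYP-D3(BJ)/def2-TZVP, 6.5 kcal/mol at M06-2X/def2-TZVP and 5.9 kcal/mol at ωB97M-V/def2-TZVP. How does each method stand against the level that produced the geometries? Take them in turn. For the first comparison, going from B3LYP-D3(BJ)/def2-SVP to B3LYP/6-31G(d)//B3LYP-D3(BJ)/def2-SVP, in electronic energy in the gas phase, raises the barrier, counted from the reactant at its lowest located minimum, by 1.4 kcal/mol. For the second, going from B3LYP-D3(BJ)/def2-SVP to B3LYP-D3(BJ)/def2-TZVP//B3LYP-D3(BJ)/def2-SVP, in electronic energy in the gas phase, raises the barrier, counted from the reactant at its lowest located minimum, by 2.4 kcal/mol. For the third, going from B3LYP-D3(BJ)/def2-SVP to M06-2X/def2-TZVP//B3LYP-D3(BJ)/def2-SVP, in electronic energy in the gas phase, raises the barrier, counted from the reactant at its lowest located minimum, by 2.4 kcal/mol.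

And the surrounding continuum? There are four cases to go through. In the first case, going from the gas phase to a conductor-like polarizable continuum model of acetonitrile at B3LYP-D3(BJ)/def2-SVP, in electronic energy, moves the barrier, counted from the reactant at its lowest located minimum, by 0.6 kcal/mol: the two values count as about the same. In the second case, going from the gas phase to the SMD (solvation model based on density) continuum model of acetonitrile at B3LYP-D3(BJ)/def2-SVP, in electronic energy, moves the barrier, counted from the reactant at its lowest located minimum, by 0.4 kcal/mol: the two values count as about the same. In the third case, going from the gas phase to a conductor-like polarizable continuum model of toluene at B3LYP-D3(BJ)/def2-SVP, in electronic energy, moves the barrier, counted from the reactant at its lowest located minimum, by 0.4 kcal/mol: the two values count as about the same. In the fourth case, going from the gas phase to the SMD (solvation model based on density) continuum model of toluene at B3LYP-D3(BJ)/def2-SVP, in electronic energy, moves the barrier, counted from the reactant at its lowest located minimum, by 0.0 kcal/mol: the two values count as about the same.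

Where does the step lead? The step shows a -30.5 kcal/mol reaction energy in electronic energy between the minima at the two ends of the path at ωB97M-V/def2-TZVP//B3LYP-D3(BJ)/def2-SVP in the gas phase. It also shows a -26.5 kcal/mol reaction energy in electronic energy between the minima at the two ends of the path at B3LYP-D3(BJ)/def2-SVP in the gas phase.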